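In `[CH:8]#[N+:6][NH-:2].C1CC1[CH:1]=[CH2:4]>>C1CC1[C@@H:1]1[CH:8]=[N:6][NH:2][CH2:4]1`, C1 carries a cyclopropyl group, C4 is a plain methylene end, and C8 and N2 each carry one hydrogen. As drawn, from left to right, this step is a 1,3-dipolar cycloaddition of a nitrile imine to an alkene. The left-hand molecule, `[CH:8]#[N+:6][NH-:2]`, is a chain of three heavy atoms, C8, N6 and N2, with a formal plus charge on the central N6 and a formal minus charge on N2; C8 is triply bonded to N6. The alkene, `[CH2:4]=[CH:1]C1CC1`, is vinylcyclopropane, with its double bond between C1 and C4. On the product side, `[CH:8]1=[N:6][NH:2][CH2:4][C@@H:1]1C1CC1` is one neutral molecule, a five-membered ring of C1, C8, N6, N2 and C4. Two bonds are new: C8-C1 and N2-C4. C1-C4 drops to a single bond, and C8-N6 stands as the ring's one double bond. C1 is drawn as a stereocentre, bearing the cyclopropyl group and one hydrogen. By reaction energy is meant the difference between the separate, relaxed molecules of the two sides; one set of geometries, optimised at B3LYP-D3(BJ)/def2-SVP, serves both levels; the energies are electronic, in the gas phase. This step's reaction energy is -63.2 kcal/mol at M06-2X/def2-TZVP and -66.4 kcal/mol at ωB97M-V/def2-TZVP: a shift of -3.2 kcal/mol. In this class, with 323 steps counted, the shift has its median at -3.4 kcal/mol; -4.1 kcal/mol to -2.9 kcal/mol holds eight of ten; this step is among those counted and lies inside that span. For a further step in this class, its reaction energy at M06-2X/def2-TZVP less 3.4 kcal/mol stands for the one at ωB97M-V/def2-TZVP, allowing 0.7 kcal/mol (how far the span above reaches from its median); it is the shift's spread that the margin measures: how near either level comes to the true value is another matter. Applied to this step, the rule turns -63.2 kcal/mol into -66.6 kcal/mol (less 3.4 kcal/mol), against -66.4 kcal/mol at ωB97M-V/def2-TZVP; 0.2 kcal/mol apart, inside the margin.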